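`FC(F)(F)[C:8]([CH:5]=[CH2:3])=[CH2:7].C/[N:1]=[CH:6]/C1OCCO1`

Start with the groups on the reacting atoms. On the diene side, `[CH2:3]=[CH:5][C:8](=[CH2:7])C(F)(F)F` is the same in all four members: a chain of four carbons with methylene ends C3 and C7. C5 is the inner carbon bonded to C3, and C8 is the inner carbon bonded to C7. C8 carries the trifluoromethyl group, so C7 sits right beside that group's carbon, and C5 stands between it and C3. On the imine side, N1 carries a methyl group in every member, and C6 carries the group that varies. That group therefore sits directly on a reacting atom.

The first member as drawn: `FC(F)(F)[C:8]([CH:5]=[CH2:3])=[CH2:7].C/[N:1]=[CH:6]/C1OCCO1>>C[N:1]1[CH2:3][CH:5]=[C:8](C(F)(F)F)[CH2:7][C@@H:6]1C1OCCO1`. Two bonds form, C7-C6 and C3-N1. C6-N1 drops to a single bond, C5-C3 and C7-C8 drop to single bonds, and C8-C5 rises to a double bond. The product is a six-membered ring holding N1, with its one double bond between C5 and C8. The reacting atoms form a ring of six atoms at the transition state in all four members.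

Now the four imines. In `C/[N:1]=[CH:6]/C1OCCO1`, C6 bears 1,3-dioxolan-2-yl, a saturated five-membered ring joined through the carbon between its two oxygens. In `C/[N:1]=[CH:6]/c1ccncc1`, C6 bears 4-pyridyl, a six-membered ring of alternating double bonds, joined through the ring carbon across from the ring nitrogen. In `CC/[CH:6]=[N:1]/C`, C6 bears ethyl, an open chain. In `C/[N:1]=[CH:6]/C1CC1`, C6 bears cyclopropyl, a three-membered ring of carbon. Grouping them as drawn: the first two groups contain oxygen or nitrogen, and the other two hold carbon and hydrogen alone.

The forecaster reasoned that the barrier would be helped most by a group that lowers the accepting orbital of the imine. The forecaster expected that the 4-pyridyl member would have the lowest barrier, with its ring conjugated to the carbon-nitrogen double bond. The two oxygens of the 1,3-dioxolan-2-yl group were thought to polarise the imine by withdrawing from C6. The forecaster judged that this member would come second, with no conjugation to offer. Cyclopropyl should conjugate a small amount through its bent bonds, and it should edge out ethyl. The forecaster concluded that ethyl would be highest, as a weak donor that would raise the accepting orbital.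

Now the barriers themselves. Unless something else is named, barriers are counted from the separated molecules and given in electronic energy, in the gas phase, at ωB97M-V/def2-TZVP//B3LYP-D3(BJ)/def2-SVP. The members are compared by their endo transition states, and the exo ones are left out. The blind forecast that the barriers would rise in the order the 4-pyridyl member, the 1,3-dioxolan-2-yl member, the cyclopropyl member and the ethyl member holds as far as the calculation tells them apart: in rising order of the barrier in electronic energy above the separated molecules at ωB97M-V/def2-TZVP//B3LYP-D3(BJ)/def2-SVP in the gas phase: the 4-pyridyl member, 22.1 kcal/mol; the 1,3-dioxolan-2-yl member, 23.6 kcal/mol, and the cyclopropyl member, 24.1 kcal/mol, and the ethyl member, 24.6 kcal/mol, about the same. That gives a range of 2.5 kcal/mol between the lowest and the highest value of the barrier in electronic energy above the separated molecules at ωB97M-V/def2-TZVP//B3LYP-D3(BJ)/def2-SVP in the gas phase in the series. Beside it stands a range of 3.5 kcal/mol between the lowest and the highest value of the barrier in electronic energy above the separated molecules at B3LYP-D3(BJ)/def2-SVP in the gas phase in the series.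

Which other quantity changes from member to member? Take the reaction energy first, in the order of the drawings above. Closing the ring from the first imine comes to a reaction energy for the 1,3-dioxolan-2-yl member of -39.4 kcal/mol in electronic energy between the separate, relaxed molecules of the two sides at ωB97M-V/def2-TZVP//B3LYP-D3(BJ)/def2-SVP in the gas phase. Then stands a reaction energy for the 4-pyridyl member of -35.1 kcal/mol in electronic energy between the separate, relaxed molecules of the two sides at ωB97M-V/def2-TZVP//B3LYP-D3(BJ)/def2-SVP in the gas phase. Next comes a reaction energy for the ethyl member of -36.0 kcal/mol in electronic energy between the separate, relaxed molecules of the two sides at ωB97M-V/def2-TZVP//B3LYP-D3(BJ)/def2-SVP in the gas phase. And for the three-membered ring there is a reaction energy for the cyclopropyl member of -36.2 kcal/mol in electronic energy between the separate, relaxed molecules of the two sides at ωB97M-V/def2-TZVP//B3LYP-D3(BJ)/def2-SVP in the gas phase.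

Now the two new bonds at the transition state. Bond orders are Wiberg bond orders in the IAO basis, at B3LYP-D3(BJ)/def2-SVP. Take the bond that ends on C6. In rising order of the length of C7-C6 at the transition state: the 1,3-dioxolan-2-yl member, 2.17 Å; the ethyl member, 2.25 Å; the cyclopropyl member, 2.41 Å; the 4-pyridyl member, 2.53 Å. In rising order of the share of its change in bond order that C7-C6 has made at the transition state: the 4-pyridyl member, 22%; the cyclopropyl member, 28%; the ethyl member, 35%, and the 1,3-dioxolan-2-yl member, 38%, about the same.

Then the bond that ends on N1. In rising order of the length of C3-N1 at the transition state: the 4-pyridyl member, 1.85 Å, and the cyclopropyl member, 1.88 Å, about the same; the ethyl member, 2.03 Å; the 1,3-dioxolan-2-yl member, 2.14 Å. In rising order of the share of its change in bond order that C3-N1 has made at the transition state: the 1,3-dioxolan-2-yl member, 37%; the ethyl member, 44%; the cyclopropyl member, 53%, and the 4-pyridyl member, 55%, about the same.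

Last, what is particular to each member. C7-C6 and C3-N1 are about equally far along at the transition state of the 1,3-dioxolan-2-yl member, and the transition state of the 1,3-dioxolan-2-yl member is early. C3-N1 is further along than C7-C6 at the transition state of the 4-pyridyl member, and the transition state of the 4-pyridyl member is early. The transition state of the ethyl member is early. At the transition state of the cyclopropyl member, C7-C6 is less advanced than C3-N1, and the transition state of the cyclopropyl member is central.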